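`CC(=O)[CH:5]=[N+:8]=[N-:9].COC[C:1]#[C:6]C>>COC[C:1]1=[C:6](C)[C@H:5](C(C)=O)[N:8]=[N:9]1`

`CC(=O)[CH:5]=[N+:8]=[N-:9].CC[C:1]#[C:6]C>>CC[C:1]1=[C:6](C)[C@H:5](C(C)=O)[N:8]=[N:9]1`

The two reactions shown share their class: either one, taken from left to right as drawn, is a 1,3-dipolar cycloaddition of a diazo compound to an alkyne.

Both reactions start from one and the same diazo compound, a chain that runs from C5, which carries a hydrogen and an acetyl group, through N8 to N9, with a positive formal charge on N8 and a negative one on N9. The other molecule on the left-hand side of each reaction is an alkyne with the triple bond C6-C1, and C6 carries a methyl group in both. The right-hand side of each reaction is a single molecule, a five-membered ring of C1, C6, C5, N8 and N9 that holds no formal charge. Two bonds are new there: C5-C6 and N9-C1. C5-N8 drops to a single bond, and C6-C1 is a double bond on the right-hand side. The one group that is changed sits on C1: the methoxymethyl member has a methoxymethyl group there, the ethyl member an ethyl group. On each side of either reaction this group is bonded directly to C1, an atom whose bonds change; on the right-hand side C1 is a ring atom, and the group's own atoms lie outside the ring.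

Right-hand side less left-hand side, taken between the separate, relaxed molecules of the two sides: that is either member's reaction energy; the structures of reactants and products were optimised once, at B3LYP-D3(BJ)/def2-SVP, and both levels use them; lower means more negative or less positive, and a lower member is named only where the two differ by more than 1.0 kcal/mol; the four reaction energies are electronic energies, computed for the gas phase. The methoxymethyl member's reaction energy at B3LYP-D3(BJ)/def2-SVP amounts to -48.0 kcal/mol, the ethyl member's to -46.6 kcal/mol, so that the methoxymethyl member lies 1.4 kcal/mol lower. At ωB97M-V/def2-TZVP the methoxymethyl member shows a reaction energy of -49.5 kcal/mol, the ethyl member one of -48.9 kcal/mol; neither is named as the lower, since 0.6 kcal/mol is too close to call. On paper, the ethyl member's reaction forwards and the methoxymethyl member's backwards add up to an exchange, whose energy is the ethyl member's reaction energy less the methoxymethyl member's. On going from B3LYP-D3(BJ)/def2-SVP to ωB97M-V/def2-TZVP the reaction energy of the methoxymethyl member shifts by -1.5 kcal/mol, the one of the ethyl member by -2.3 kcal/mol; that takes the difference from +1.4 kcal/mol to +0.6 kcal/mol: a change of 0.8 kcal/mol. For 566 counted pairs from 491 reactions of the class, one reaction energy shifts by 2.5 kcal/mol and a pair's difference by 0.5 kcal/mol (median sizes); in eight pairs out of ten the difference changes by 1.4 kcal/mol at most; 448 pairs can be ranked at B3LYP-D3(BJ)/def2-SVP, and at ωB97M-V/def2-TZVP the ranking is unchanged in 405, reversed in 11 and lost, as too close, in 32; this pair was itself counted for the class. For one more pair from the class, the difference at B3LYP-D3(BJ)/def2-SVP serves as the estimate at ωB97M-V/def2-TZVP, to within 1.4 kcal/mol eight times out of ten; in 405 of the 448 ranked pairs the lower member stays the same; for a single reaction energy the median shift is 2.5 kcal/mol: at least twice a difference's 0.5 kcal/mol; the counts compare one setting with the other and give no verdict on either level. In this pair the difference changes by 0.8 kcal/mol, within the rule's 1.4 kcal/mol; at B3LYP-D3(BJ)/def2-SVP the lower reaction energy belongs to the methoxymethyl member; at ωB97M-V/def2-TZVP the call is too close.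

How often such an estimate holds was counted on some computed cases of the class; for further cases it may hold less often.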